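From `COCC[C:6]#[CH:9].C[S:2][OH:5]>>COCC/[CH:6]=[CH:9]/[S@:2](C)=[O:5]`, the bonds to be made are C6-H5 and C9-S2, and the bond to be broken is O5-H5. The step drawn here, read from left to right, is a syn addition of a sulfenic acid to an alkyne over five centres, giving the vinyl sulfoxide. One reactant is a terminal alkyne: C6 carries a methoxyethyl chain, two methylene groups ending in a methoxy group, and C9 carries one hydrogen. The other reactant is methanesulfenic acid, in which S2 bears a methyl group and O5, and O5 bears H5. H5 passes from O5 to C6, and S2 bonds to C9. C6-C9, triple in the alkyne, is drawn double in the product. The sulfur-oxygen link, single in the acid, is drawn double there. In the product, C6 bears the chain and the former H5, and C9 bears its hydrogen and S2, with the chain and S2 on opposite sides of C6-C9. S2 holds a methyl group, O5 and C9, and is drawn as a stereocentre of one defined configuration. Every barrier is taken from the separated molecules; every structure stays as optimised in the gas phase; a solvent model changes the energy alone; the barriers told here are electronic energies, all at B3LYP-D3(BJ)/def2-SVP. The barrier of this step is 10.1 kcal/mol in the gas phase, 11.8 kcal/mol in a conductor-like polarizable continuum model of toluene, a shift of +1.7 kcal/mol with the change of medium. Looking at all 338 counted steps of this class, eight of ten shifts lie from +1.4 kcal/mol to +2.1 kcal/mol, around a median of +1.8 kcal/mol; this step, itself counted, lies within that span. As for a further step of this class, add 1.8 kcal/mol to its barrier in the gas phase to estimate the one in the conductor-like model of toluene; that estimate has a margin of 0.4 kcal/mol (so far does the span reach from its median); that margin is on the change of medium alone. For the step at hand, 10.1 kcal/mol plus 1.8 kcal/mol gives 11.9 kcal/mol, while the conductor-like model of toluene gives 11.8 kcal/mol, so that 0.1 kcal/mol lies between the two, inside the margin; had nothing been added, 1.7 kcal/mol would lie between the two.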